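`C[C@@H:5]1[O:1][C:9](=O)[CH2:7][CH:8]=[C:2]1c1cccc(C(F)(F)F)c1`

Which of the bonds C7-C9, C5-O1, C7-C8, C2-C5, O1-C9 and C8-C2 have to be made and which have to be broken in `C[C@@H:5]1[O:1][C:9](=O)[CH2:7][CH:8]=[C:2]1c1cccc(C(F)(F)F)c1>>C/[CH:5]=[C:2](\c1cccc(C(F)(F)F)c1)[CH:8]=[CH2:7].O=[C:9]=[O:1]`?

The step drawn here, read from left to right, is a retro-hetero-Diels-Alder loss of carbon dioxide from a 3,6-dihydro-2-pyranone to a diene.

Take the reactant. It is a six-membered ring, and you walk round it from O1 through C9, C7, C8 and C2 to C5 and back to O1. What does each ring atom carry? O1 is the ring oxygen of a cyclic ester, and C9 is its carbonyl carbon, with a second oxygen doubly bonded outside the ring. C7 is a methylene group. C8 bears one hydrogen and is joined to C2 by the ring's double bond. C2 bears the aryl ring, a phenyl group with a trifluoromethyl group at its meta position. C5 bears one hydrogen and a methyl group, and it is a stereocentre.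

Which bonds break? C7-C9 breaks and C5-O1 breaks, two single bonds of the ring, and the ring is open. What is made? Every remaining change lies between atoms that are already bonded. C7-C8 rises to a double bond. C2-C5 rises to a double bond. O1-C9 rises to a double bond. C8-C2 drops to a single bond. Do any hydrogens shift? None does: each stays on the carbon that bears it in the reactant.

On the right you have two molecules. One is carbon dioxide, with C9 now bearing its two oxygens, O1 among them. The other is a diene with C7 as a terminal methylene group, and its new double bond at C5 is drawn with the methyl group cis to the aryl ring on C2.

B3LYP-D3(BJ)/def2-SVP, gas phase, for energies, geometries and harmonic frequencies alike; in this class one molecule passes through the saddle point, and both barriers count from the reactant at its lowest located minimum. Zero-point energy is what a molecule's vibrations keep at absolute zero; a barrier takes in its change from starting point to saddle point. 37.0 kcal/mol in electronic energy, 34.4 kcal/mol with zero-point energy: a correction of -2.6 kcal/mol. Over 491 counted reactions of the class: a median of -2.5 kcal/mol, -2.8 kcal/mol to -2.1 kcal/mol for four in five. Among these reactions a correction of -2.5 kcal/mol brought the electronic barrier to the one with zero-point energy, within a margin of 0.4 kcal/mol, in at least four cases in five. For this reaction the median correction gives 34.5 kcal/mol, the computed barrier 34.4 kcal/mol: a gap of 0.1 kcal/mol, inside the margin.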